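Take the drawn step and read the groups on its reacting atoms: `COC(=O)C[C:8]#[N+:4][S-:1].C[C:6](C=O)=[CH2:5]>>COC(=O)C[C:8]1=[N:4][S:1][CH2:5][C@:6]1(C)C=O`. The step drawn here, read from left to right, is a 1,3-dipolar cycloaddition of a nitrile sulfide to an alkene.

What do you have on the left? In `COC(=O)C[C:8]#[N+:4][S-:1]` the chain runs from a methyl ester group through one methylene carbon to C8, and C8 is triple-bonded to N4, which bears a formal positive charge. N4 is bonded in turn to S1, which bears a formal negative charge. So the two ends of this molecule that take up new bonds are C8 and S1, with N4 between them.

And the partner? `C[C:6](C=O)=[CH2:5]` is an aldehyde with a carbon-carbon double bond running from C6 to C5. C6 carries a methyl group and the formyl group, and it has no hydrogen. C5 is a methylene end with two hydrogens and no other group.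

Which atoms pair up? Read the labels on the right: C8-C6 forms and S1-C5 forms. Each of these two new bonds joins an end of the nitrile sulfide to an end of the aldehyde. C6-C5 drops to a single bond. C8-N4, a triple bond on the left, is a double bond on the right. Neither the ester group nor the formyl group has a bond that changes as drawn.

What is new in `COC(=O)C[C:8]1=[N:4][S:1][CH2:5][C@:6]1(C)C=O`? It has a five-membered ring of C8, N4, S1, C5 and C6, and N4 and S1 carry no formal charges. C6 is now a drawn stereocentre bearing four carbons: the methyl carbon, the formyl carbon, C5 and C8. C5 is now a ring methylene bonded to S1.

Geometries from B3LYP-D3(BJ)/def2-SVP; on them electronic energies in the gas phase, barriers from the complex of the two partners. At B3LYP-D3(BJ)/def2-SVP the saddle point lies 1.8 kcal/mol below the separated molecules and above the complex to which they first bind, 11.8 kcal/mol below them: the barriers here count from that complex. The depth of the complex is no sharp number here: in a double-zeta basis close partners borrow each other's basis functions, and that lowers both the complex and the transition state by a few kcal/mol against the separated molecules. +1.4 kcal/mol: by so much this step's barrier moves from B3LYP-D3(BJ)/def2-SVP, 10.0 kcal/mol, to ωB97M-V/def2-TZVP, 11.4 kcal/mol. Its class, 667 steps computed alike, has a median of +2.8 kcal/mol for that change, with eight of ten from +1.7 kcal/mol to +4.0 kcal/mol: this step lies under the lower end of that span. The barrier at B3LYP-D3(BJ)/def2-SVP with the class's median added came within 1.2 kcal/mol of the barrier at ωB97M-V/def2-TZVP in eight of ten or more of these steps: allow for as much on a next step of the class. For this step the sum is 12.8 kcal/mol and the barrier at ωB97M-V/def2-TZVP 11.4 kcal/mol: 1.4 kcal/mol apart, outside the allowance; with nothing added the two barriers lie 1.4 kcal/mol apart; this step is itself among the 667 steps counted.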